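`C=C[N:8]=[N+:3]=[N-:7].Fc1cccc([C:9]#[CH:1])c1>>C=C[n:8]1[n:3][n:7][c:9](-c2cccc(F)c2)[cH:1]1`

`C[N:8]=[N+:3]=[N-:7].Fc1cccc([C:9]#[CH:1])c1>>C[n:8]1[n:3][n:7][c:9](-c2cccc(F)c2)[cH:1]1`

Each of the two reactions drawn here, read from left to right, is a 1,3-dipolar cycloaddition of an azide to an alkyne.

The vinyl member and the methyl member share one alkyne and one azide skeleton. The alkyne is a terminal one: C1 carries a hydrogen, and C9 carries a benzene ring with a fluorine meta to the alkyne. The azide is a chain of three nitrogens, N8, N3 and N7, drawn with a positive formal charge on the central N3 and a negative one on the terminal N7. In both reactions two new bonds form: N8-C1 closes one end of the ring and N7-C9 the other. No bond breaks as drawn; C1-C9, a triple bond in the alkyne, and N3-N7 stay in the product as bonds of the ring. The one group that is changed is the group on N8: a vinyl group in the vinyl member, a methyl group in the methyl member. It sits directly on a reacting atom, N8, which takes the new bond to C1. Each product is a triazole, a five-membered ring of N8, N3, N7, C9 and C1, with the vinyl group or the methyl group on N8, the fluorophenyl ring on C9 and the hydrogen on C1.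

Both kinds of energy are computed on one set of geometries, optimised at B3LYP-D3(BJ)/def2-SVP, with the harmonic frequencies from there; the zero of both barriers is the separated molecules; gaps of 1.0 kcal/mol or less are left uncalled; the barriers are given at B3LYP-D3(BJ)/def2-SVP, in the gas phase, all of them; for the free energies every molecule counts as an ideal gas at 1 atm and 298.15 K; from two separated molecules a barrier in free energy also counts the free motion that is lost when the two move as one at the saddle point, which the electronic energy leaves out.

In electronic energy the barrier is 15.2 kcal/mol for the vinyl member and 14.8 kcal/mol for the methyl member; with 0.4 kcal/mol between the two, the barriers are too close to call.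

The vinyl member comes to a barrier of 25.5 kcal/mol in free energy, the methyl member to one of 27.2 kcal/mol; the gap is 1.7 kcal/mol, and the lower barrier is the vinyl member's.

From electronic energy to free energy the vinyl member's barrier moves by +10.3 kcal/mol and the methyl member's by +12.4 kcal/mol; the methyl member's barrier less the vinyl member's makes a gap of -0.4 kcal/mol before the change and of +1.7 kcal/mol after, a move of 2.1 kcal/mol.

Among 420 counted pairs that 327 reactions of the class form, 12.5 kcal/mol is the median size of a barrier's move and 0.5 kcal/mol that of a gap's; eight of ten gaps move by 1.0 kcal/mol or less; of the 226 pairs whose gap is called in electronic energy, the order in free energy is the same in 165, the reverse in 3 and too close to call in 58; this pair is one of those counted.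

Where a further pair of the class comes in, the estimate of the gap in free energy is the gap in electronic energy, to within 1.0 kcal/mol in eight cases of ten; the barriers themselves move at least twice as far: 12.5 kcal/mol in the median against 0.5 kcal/mol; these numbers are on the change of the kind of energy alone, not on how true the harmonic treatment is.

Here the gap moves by 2.1 kcal/mol, which is beyond the allowance of 1.0 kcal/mol; too close to call in electronic energy, the pair's order is called in free energy: the vinyl member has the lower barrier.

How often such an estimate holds was counted on some computed cases of the class; for further cases it may hold less often.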